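`C=CC[N+:2](=[CH2:6])[O-:4].C[C:1]#[C:3]C=O`

Bonds to make: C6-C3 and O4-C1, in `C=CC[N+:2](=[CH2:6])[O-:4].C[C:1]#[C:3]C=O>>C=CC[N:2]1[CH2:6][C:3](C=O)=[C:1](C)[O:4]1`. The step drawn here, read from left to right, is a 1,3-dipolar cycloaddition of a nitrone to an alkyne.

Left side first. `C=CC[N+:2](=[CH2:6])[O-:4]` is the nitrone: N2 carries the formal positive charge, a double bond to the methylene carbon C6, an allyl group, and O4, which carries the formal negative charge. `C[C:1]#[C:3]C=O` is the alkyne: C1 and C3 are joined by the triple bond, C1 bears a methyl group, and C3 bears an aldehyde group. On the right, `C=CC[N:2]1[CH2:6][C:3](C=O)=[C:1](C)[O:4]1` is one neutral molecule with a five-membered ring, running N2, C6, C3, C1, O4 and closing through the N2-O4 bond that the nitrone brings with it.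

Note which ends pair up: the methylene carbon C6 bonds to the aldehyde-bearing C3, and O4 bonds to the methyl-bearing C1. Nothing has to break outright. C6-N2 drops to a single bond. C3-C1 is triple on the left and double on the right, the one carbon-carbon double bond of the ring. The formal charges on N2 and O4 are gone in the product.

A reaction energy is the difference between the separate, relaxed molecules of the two sides; both levels are run on one set of geometries, from B3LYP-D3(BJ)/def2-SVP; electronic energies in the gas phase are used throughout. From M06-2X/def2-TZVP to ωB97M-V/def2-TZVP this step's reaction energy goes from -58.1 kcal/mol to -60.4 kcal/mol: the reaction energy shifts by -2.3 kcal/mol. Among the 416 steps counted for this class, the shift has a median of -2.8 kcal/mol, eight of ten from -3.7 kcal/mol to -1.9 kcal/mol; this step is among those counted and lies inside that span. For a further step in this class, the class's rule gives its reaction energy at ωB97M-V/def2-TZVP as the one at M06-2X/def2-TZVP less 2.8 kcal/mol, with a margin of 0.9 kcal/mol (how far the span above reaches from its median); that margin is on the change of level alone. Worked on this step, -58.1 kcal/mol less 2.8 kcal/mol makes -60.9 kcal/mol; the calculation at ωB97M-V/def2-TZVP has -60.4 kcal/mol; 0.5 kcal/mol apart, inside the margin.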